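The bonds to be made and broken are read from the labels of `Fc1ccccc1[C@H:9]1[CH:8]=[CH:6][S:5]1>>Fc1ccccc1/[CH:9]=[CH:8]/[CH:6]=[S:5]`. The step drawn here, read from left to right, is a four-electron ring opening of a 2H-thiete. The reactant is a four-membered ring of one sulfur and three carbons. In it S5 is bonded to C6 and to C9, C6-C8 is a double bond, and C8-C9 is a single bond. C9 is the one saturated ring carbon and a stereocentre: it carries a hydrogen and an ortho-fluorophenyl group, whose fluorine stands on the benzene carbon next to the point of attachment. C6 and C8 carry one hydrogen each, and S5 carries no substituent. The product is an open-chain unsaturated thioaldehyde, with S5 as its terminal atom, bonded to C6 alone. S5-C9 breaks, and no pair of atoms that stood apart in the reactant becomes bonded. S5-C6 rises to a double bond, the thiocarbonyl group. C8-C9 rises to a double bond, drawn trans, with the aryl group on C9 and C6 on C8. C6-C8 drops to a single bond. C9 is a stereocentre no longer: it is an alkene carbon carrying the aryl group and one hydrogen. Both levels are run on one set of geometries, from B3LYP-D3(BJ)/def2-SVP; the energies are electronic, in the gas phase; each reaction energy is taken between the reactant and the product, each at its lowest located minimum. From M06-2X/def2-TZVP to ωB97M-V/def2-TZVP this step's reaction energy goes from -9.0 kcal/mol to -6.9 kcal/mol; the shift is +2.1 kcal/mol. Over 106 counted steps of this class, the same change of level shifts the reaction energy by +1.4 kcal/mol in the median, by +0.6 kcal/mol to +2.1 kcal/mol in eight of ten; among those counted, this step lies at the upper end of that span. On a further step of the class, add 1.4 kcal/mol to its reaction energy at M06-2X/def2-TZVP to estimate the one at ωB97M-V/def2-TZVP, usually to within 0.8 kcal/mol, that span's farthest reach from its median; such a margin covers the move from one level to the other and says nothing of the error left at the second; a margin of more than half the median (0.8 kcal/mol on 1.4 kcal/mol) leaves the sign of the shift settled in eight cases of ten and its size open between +0.6 kcal/mol and +2.1 kcal/mol: what carries over is which way, not how far. On this step: -9.0 kcal/mol plus 1.4 kcal/mol gives -7.6 kcal/mol; at ωB97M-V/def2-TZVP the calculation gives -6.9 kcal/mol, 0.7 kcal/mol away, inside the margin; the rule aside, 2.1 kcal/mol separates the value at M06-2X/def2-TZVP from the value at ωB97M-V/def2-TZVP.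

How often such an estimate holds was counted on some computed cases of the class; for further cases it may hold less often.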